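`C[C:1]#[CH:8].C1CC1[S:9][OH:6]>>C/[CH:1]=[CH:8]/[S@:9](C1CC1)=[O:6]`

`C[C:1]#[CH:8].FC(F)(F)c1cccc([S:9][OH:6])c1>>C/[CH:1]=[CH:8]/[S@:9](c1cccc(C(F)(F)F)c1)=[O:6]`

The two reactions drawn here belong to one class: read from left to right, each is a syn addition of a sulfenic acid to an alkyne over five centres, giving the vinyl sulfoxide.

Both the cyclopropyl member and the 3-(trifluoromethyl)phenyl member take the same alkyne, propyne, whose triple bond joins C1, which carries the methyl group, to the terminal carbon C8, which carries its own hydrogen. The second molecule in each case is a sulfenic acid, in which S9 is bonded to the hydroxyl oxygen O6 and to one carbon group; the hydroxyl hydrogen is H6. The bond changes are the same in the two reactions: O6-H6 breaks, C1-H6 forms and C8-S9 forms, all in the same step. C1-C8 is drawn as a triple bond in the alkyne and as a double bond in the product. The one group that is changed is the group on S9, an atom at which a new bond forms. In the cyclopropyl member it is a three-membered carbon ring, bonded to S9 through one ring carbon. In the 3-(trifluoromethyl)phenyl member it is a benzene ring, also bonded to S9 through one ring carbon, with a trifluoromethyl group meta to that carbon. Each product is a vinyl sulfoxide: C1 carries the methyl group and the former H6, C8 carries its own hydrogen and S9, and S9 carries its group and O6, drawn as the doubly bonded sulfoxide oxygen.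

The numbers compared are electronic energies in the gas phase; for either member a barrier is the height above the separated molecules; a gap is called only where it is larger than 1.0 kcal/mol; both levels use one set of geometries, optimised at B3LYP-D3(BJ)/def2-SVP.

The barriers at B3LYP-D3(BJ)/def2-SVP are 11.8 kcal/mol for the cyclopropyl member and 11.7 kcal/mol for the 3-(trifluoromethyl)phenyl member, a gap of 0.1 kcal/mol: too close to call.

For the cyclopropyl member the barrier at ωB97M-V/def2-TZVP is 19.0 kcal/mol, for the 3-(trifluoromethyl)phenyl member it is 17.1 kcal/mol; the 3-(trifluoromethyl)phenyl member's is the lower by 1.9 kcal/mol.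

The cyclopropyl member's barrier moves by +7.2 kcal/mol from B3LYP-D3(BJ)/def2-SVP to ωB97M-V/def2-TZVP, the 3-(trifluoromethyl)phenyl member's by +5.4 kcal/mol; taken as the 3-(trifluoromethyl)phenyl member's barrier less the cyclopropyl member's, the gap is -0.1 kcal/mol at B3LYP-D3(BJ)/def2-SVP and -1.9 kcal/mol at ωB97M-V/def2-TZVP, a move of 1.8 kcal/mol.

With 274 pairs of 197 reactions of this class counted, barriers move by 6.2 kcal/mol in the median, gaps by 0.3 kcal/mol, each taken without its sign; in eight of ten pairs the gap moves by 0.8 kcal/mol at most; where the gap is called at B3LYP-D3(BJ)/def2-SVP, in 119 pairs, the order holds at ωB97M-V/def2-TZVP in 107, turns in none and is too close to call in 12; the count takes in this pair too.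

As for a further pair of this class, what the gap is at B3LYP-D3(BJ)/def2-SVP serves as the estimate at ωB97M-V/def2-TZVP, and eight of ten stay within 0.8 kcal/mol of that; a barrier by itself moves by 6.2 kcal/mol in the median, at least twice as far as a gap (0.3 kcal/mol); these numbers leave aside how near either level comes to the truth.

The gap of this pair moves by 1.8 kcal/mol, which lies beyond the 0.8 kcal/mol that covers eight cases of ten; and an order that cannot be called at B3LYP-D3(BJ)/def2-SVP is called at ωB97M-V/def2-TZVP: the lower barrier is the 3-(trifluoromethyl)phenyl member's.

How often such an estimate holds was counted on some computed cases of the class; for further cases it may hold less often.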